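How high is the barrier for this step, and how long are the two new bonds at its transition state?

Let us begin with the drawn structures: `c1c(O)c(cc(c1)/[CH:8]=[CH:3]/S(=O)(CCC1CCCCC1)=O)O.[CH:6]1=[CH:7]C[CH:2]=[CH:4]1>>O=S([C@@H:3]1[C@@H:8](c2ccc(O)c(O)c2)[C@H:2]2[CH:4]=[CH:6][C@@H:7]1C2)(CCC1CCCCC1)=O`. In the substrate, a double bond joins C3 and C8. C3 carries the sulfonyl group with its cyclohexylethyl chain, and C8 carries the ring with two hydroxyl groups. The cyclopentadiene is a five-membered ring. In it, double bonds join C2 to C4 and C6 to C7, and a methylene carbon bridges C2 and C7. In the product, C8-C2 and C3-C7 are new bonds. C3-C8, C2-C4 and C6-C7 each drop to a single bond, and C4-C6 becomes a double bond. The reaction is a Diels-Alder reaction.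

Before any numbers, let us hear a forecast. The forecaster was shown the structures, the bonds that change, the method and the questions, and no number. The forecaster reasoned that the cyclopentadiene was locked in a reactive shape and that this should keep the cost low. The forecaster thought the sulfonyl group would act as a moderate acceptor through induction. It expected the ring with the two hydroxyl groups to work against that activation. It also expected a price from the two substituents on the alkene. The forecaster argued that dispersion at the transition state should bring an electronic barrier down. From these points it guessed a figure for the barrier.

For the geometry, the forecaster reasoned that the sulfonyl group would make C8 the electrophilic end of the alkene. It expected C2 to bond there first. It expected C8-C2 to be shorter than C3-C7 at the transition state. It thought the aryl ring on C8 would temper that preference. It then guessed a length for each of the two bonds.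

Now to the calculation. The source of coordinates and energies is OrbMol v2, which is a neural network potential. The potential was built to copy ωB97M-V with def2-TZVPD. Geometries and energies both include a correction from a small network taught on related steps at the potential's target DFT level. Barriers are counted from the separated molecules, as gas-phase electronic energy.

Take the height first. The calculation shows a barrier that comes to 9.5 kcal/mol for this step. The blind guess of 16.0 kcal/mol for the barrier came out 6.5 kcal/mol too high. Over the whole step the balance is a reaction energy that comes to -34.5 kcal/mol between the separate, relaxed molecules of both sides. The path began from one starting conformer.

Next, look closely at the bonds of the saddle point. Wiberg bond orders and charges are those of GFN2-xTB. The link between the alkene carbons shows a bond order of 1.48 for C3-C8 at the saddle point. Inside the ring of the cyclopentadiene we find a bond order of 1.49 for C2-C4, a bond order of 1.39 for C4-C6 and a bond order of 1.47 for C6-C7. The two forming bonds carry a bond order of 0.28 for C8-C2 and a bond order of 0.32 for C3-C7. The substrate has taken up electron density at the transition state, and the cyclopentadiene has given up electron density at the transition state.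

For scale, take the new bonds in the product, which show C8-C2 of length 1.57 Å at the end of the path and a C3-C7 distance of 1.56 Å at the path's end.

Now your second question. The forming bond at C8 shows C8-C2 measuring 2.25 Å at the transition state. The forecast of 2.14 Å for C8-C2 lay 0.11 Å too short. Its partner at C3 shows C3-C7 measuring 2.21 Å in the transition state. The forecast of 2.32 Å for C3-C7 turned out 0.11 Å too long. The sulfonyl group on the alkene lies away from the diene (exo), and the other approach is not told here.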